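Student: When people quote "the barrier" for this step, which number do they mean?

Tutor: Let us start from the drawing, `C[C:8]1=[C:4](Cl)[CH2:2][C:9](=[O:3])[CH2:7]1>>C[C:8]([C:4](Cl)=[CH2:2])=[CH2:7].[C-:9]#[O+:3]`. C9 is the carbonyl carbon, with O3 on it, and it stands in the ring between two methylene carbons, C2 and C7. C4, next to C2, carries the chlorine; C8, next to C7, carries the methyl group; and C4 and C8 share the ring's double bond. On the right the ring is gone: C2-C9 and C7-C9 break, so C9 leaves with O3 as carbon monoxide. C2-C4 rises to a double bond, C8-C7 rises to a double bond, C9-O3 rises to a triple bond, and C4-C8 drops to a single bond. The step drawn here, read from left to right, is a cheletropic loss of carbon monoxide from a cyclic ketone to a diene. How high is the saddle point between these two ends? Is that height one number, or does it move with the kind of energy, the method and the surroundings?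

We need one convention to start: the level is ωB97M-V/def2-TZVP//B3LYP-D3(BJ)/def2-SVP in the gas phase and the energies are given in electronic energy, unless something else is named; a barrier is counted from the reactant at its lowest located minimum. Under it, the calculation finds a 58.1 kcal/mol barrier in electronic energy above the reactant at its lowest located minimum at ωB97M-V/def2-TZVP//B3LYP-D3(BJ)/def2-SVP in the gas phase. Call this our starting number.

Now walk through the kinds of energy, one at a time. Zero-point energy is the vibrational energy a molecule keeps even in its lowest state. Including that term, the step has a 55.6 kcal/mol barrier in electronic energy with zero-point energy above the reactant at its lowest located minimum at ωB97M-V/def2-TZVP//B3LYP-D3(BJ)/def2-SVP in the gas phase. The next kind along gives the saddle point a 55.9 kcal/mol barrier in enthalpy above the reactant at its lowest located minimum at ωB97M-V/def2-TZVP//B3LYP-D3(BJ)/def2-SVP in the gas phase. The kind after that brings a 55.2 kcal/mol barrier in free energy (harmonic, 1 atm) above the reactant at its lowest located minimum at ωB97M-V/def2-TZVP//B3LYP-D3(BJ)/def2-SVP in the gas phase. Now the low modes get their own treatment, and the step carries a 55.3 kcal/mol barrier in free energy (low modes after Grimme, 1 atm) above the reactant at its lowest located minimum at ωB97M-V/def2-TZVP//B3LYP-D3(BJ)/def2-SVP in the gas phase. The standard state is the last thing to change here. With the harmonic treatment it comes to a 55.2 kcal/mol barrier in free energy (harmonic, 1 M) above the reactant at its lowest located minimum at ωB97M-V/def2-TZVP//B3LYP-D3(BJ)/def2-SVP in the gas phase. With the low modes treated as just described, we arrive at a 55.3 kcal/mol barrier in free energy (low modes after Grimme, 1 M) above the reactant at its lowest located minimum at ωB97M-V/def2-TZVP//B3LYP-D3(BJ)/def2-SVP in the gas phase.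

Now keep the same geometries and change the method used for the energy. The barrier in electronic energy above the reactant at its lowest located minimum in the gas phase, always with the saddle point and the minima on both sides as optimised at B3LYP-D3(BJ)/def2-SVP, comes to 55.9 kcal/mol at B3LYP-D3(BJ)/def2-SVP, 55.8 kcal/mol at M06-2X/def2-TZVP, 64.4 kcal/mol at ωB97X-D/def2-SVP, 60.7 kcal/mol at ωB97X-D/def2-TZVP and 58.1 kcal/mol at ωB97M-V/def2-TZVP. Each of those can also be set against the method that produced the geometries. In electronic energy in the gas phase, the change from B3LYP-D3(BJ)/def2-SVP to M06-2X/def2-TZVP//B3LYP-D3(BJ)/def2-SVP moves the barrier, counted from the reactant at its lowest located minimum, by 0.1 kcal/mol, which counts as about the same. Next, in electronic energy in the gas phase, the change from B3LYP-D3(BJ)/def2-SVP to ωB97X-D/def2-SVP//B3LYP-D3(BJ)/def2-SVP raises the barrier, counted from the reactant at its lowest located minimum, by 8.5 kcal/mol. Then, in electronic energy in the gas phase, the change from B3LYP-D3(BJ)/def2-SVP to ωB97X-D/def2-TZVP//B3LYP-D3(BJ)/def2-SVP raises the barrier, counted from the reactant at its lowest located minimum, by 4.8 kcal/mol.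

What happens to the height once a continuum surrounds the molecule? The calculation treats two solvents, each with two continuum models. Going from the gas phase to a conductor-like polarizable continuum model of acetonitrile at B3LYP-D3(BJ)/def2-SVP, in electronic energy, raises the barrier, counted from the reactant at its lowest located minimum, by 2.1 kcal/mol. For the same solvent, going from the gas phase to the SMD (solvation model based on density) continuum model of acetonitrile at B3LYP-D3(BJ)/def2-SVP, in electronic energy, raises the barrier, counted from the reactant at its lowest located minimum, by 4.0 kcal/mol. Moving to the other solvent, going from the gas phase to a conductor-like polarizable continuum model of toluene at B3LYP-D3(BJ)/def2-SVP, in electronic energy, raises the barrier, counted from the reactant at its lowest located minimum, by 1.2 kcal/mol. Once again for that solvent, going from the gas phase to the SMD (solvation model based on density) continuum model of toluene at B3LYP-D3(BJ)/def2-SVP, in electronic energy, raises the barrier, counted from the reactant at its lowest located minimum, by 3.3 kcal/mol.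

Where does the step lead? The diene and carbon monoxide stand at the end of the path, with a reaction energy in electronic energy between the minima at the two ends of the path at ωB97M-V/def2-TZVP//B3LYP-D3(BJ)/def2-SVP in the gas phase that comes to 26.2 kcal/mol. The same path also carries a reaction energy in electronic energy between the minima at the two ends of the path at B3LYP-D3(BJ)/def2-SVP in the gas phase that comes to 30.8 kcal/mol.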